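In `C1CC1[N+:3](=[CH2:1])[O-:2].Clc1cccc([C:9]#[N:5])c1>>Clc1cccc([C:9]2=[N:5][CH2:1][N:3](C3CC3)[O:2]2)c1`, the bonds to settle are these: C1-N5 and O2-C9 form, C1-N3 drops to a single bond, and N5-C9 drops to a double bond. As drawn, from left to right, this step is a 1,3-dipolar cycloaddition of a nitrone to a cyano group. Start with the nitrone, the molecule that brings three of the reacting atoms. C1 is a plain methylene carbon with two hydrogens and nothing else on it besides N3. N3 carries the positive formal charge and also bears a cyclopropyl group, while O2 carries the negative formal charge and has N3 as its one neighbour. The other molecule is a benzene ring with a cyano group, and a chlorine stands meta to that group. C9 is the cyano carbon, bonded to the benzene ring, and N5 is the cyano nitrogen, with C9 as its one neighbour. On the product side, the new ring holds five atoms: C9, N5, C1, N3 and O2. C1 is now a methylene group standing between two nitrogens. N3 and O2 both carry no formal charge in the product. C9 has the benzene ring, O2 and a double bond to N5 around it, and that double bond is the one unsaturated link in the new ring. A solvent model enters by single points alone, on the geometries optimised in the gas phase; every barrier here is an electronic energy at B3LYP-D3(BJ)/def2-SVP; barriers are heights above the separated molecules. For this step the calculation gives a barrier of 9.2 kcal/mol in the gas phase and of 11.5 kcal/mol in a conductor-like polarizable continuum model of toluene, a shift of +2.3 kcal/mol with the change of medium. Among the steps counted for the class, 56 in all, a median shift of +2.2 kcal/mol is found, and a span of +0.9 kcal/mol to +3.3 kcal/mol for eight of ten; this step is one of the counted; it lies within that span. Turning to a further step of this class, add 2.2 kcal/mol to its barrier in the gas phase to estimate the one in the conductor-like model of toluene, the margin being 1.3 kcal/mol (so far does the span reach from its median); the margin is as wide as the shift scatters in the class and says nothing of a model's accuracy; with 1.3 kcal/mol of margin on 2.2 kcal/mol, eight cases of ten share the sign of the shift, while its size runs from +0.9 kcal/mol to +3.3 kcal/mol. For the step at hand, 9.2 kcal/mol plus 2.2 kcal/mol gives 11.4 kcal/mol; the barrier computed in the conductor-like model of toluene is 11.5 kcal/mol; the gap, 0.1 kcal/mol, lies inside the margin; without the 2.2 kcal/mol of the rule the gap is 2.3 kcal/mol.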